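`Clc1ccccc1[N:8]=[N+:9]=[N-:5].O=C1NC(=O)[CH:4]=[CH:3]1`

Five atoms make up the ring in which the bonds change: N8, N9 and N5 of the azide, and C3 and C4 of the alkene. The reaction as drawn is `Clc1ccccc1[N:8]=[N+:9]=[N-:5].O=C1NC(=O)[CH:4]=[CH:3]1>>O=C1NC(=O)[C@@H:4]2[N:5]=[N:9][N:8](c3ccccc3Cl)[C@H:3]12`. The step drawn here, read from left to right, is a 1,3-dipolar cycloaddition of an azide to an alkene.

Reading this as a synthetic chemist, I start with the left side. On the azide, N8 carries the benzene ring, and the chlorine stands on the ring carbon next to the one that bears N8. N9 sits in the middle of the chain with a formal plus charge, and N5 is the open end of the chain with a formal minus charge. The alkene is a ring of five atoms in which a nitrogen carrying a hydrogen stands between two carbonyl groups. C3 and C4 are the two remaining ring carbons, joined by the double bond, each with one hydrogen and each bonded to a carbonyl carbon.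

On the right side, two bonds form, N8-C3 and N5-C4. C3-C4 drops to a single bond, and N8-N9 drops to a single bond too. N8 keeps its benzene ring and ends up with three single bonds. The drawing leaves open where the transition state stands, how high it is, and in what order the bonds change.

Now the calculation. Unless something else is named, barriers are counted from the complex of the two partners and given in electronic energy, in the gas phase, at B3LYP-D3(BJ)/def2-SVP. Bond orders are Wiberg bond orders in the IAO basis and charges are IAO charges.

Look at N8-C3 and N5-C4 on the climb. 26% into the stretch of the path in which the bonds change, the electronic energy at B3LYP-D3(BJ)/def2-SVP in the gas phase stands at 12.1 kcal/mol above the complex of the two partners; N8-C3 is 2.30 Å long (bond order 0.15), N5-C4 is 2.36 Å long (0.15).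

Where does the transition state lie? The transition state lies at 49% of the stretch of the path in which the bonds change. How high does it stand? The calculation gives a barrier of 16.1 kcal/mol at B3LYP-D3(BJ)/def2-SVP in the gas phase, in electronic energy, above the complex of the two partners. Beside it stands a barrier of 19.0 kcal/mol at ωB97M-V/def2-TZVP//B3LYP-D3(BJ)/def2-SVP in the gas phase, in electronic energy, above the complex of the two partners.

How far have the forming bonds come at that point? Early or late is judged here by the bond orders: on average the two forming bonds have come 39% of their way at the transition state (early under 40%, late over 60%), which makes it early; the place on the way, in per cent of the stretch, is a second measure.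

Do N5-C4 and N8-C3 change together, or one after the other? Along the path N5-C4 and N8-C3 change together. The path runs in one stage. In numbers, N5-C4 has made half of its change by 57% of the stretch of the path in which the bonds change, and N8-C3 has made half of its change by 58% of that stretch.

Then look at N8-C3 and N5-C4 once more. 96% into the stretch of the path in which the bonds change, the electronic energy at B3LYP-D3(BJ)/def2-SVP in the gas phase stands at 8.7 kcal/mol below the complex of the two partners; N8-C3 is 1.58 Å long (bond order 0.87), N5-C4 is 1.60 Å long (0.90). From the point at 96% of that stretch the energy has 7.2 kcal/mol yet to fall to the minimum at the product end of the path. The calculation gives the step a -15.9 kcal/mol reaction energy at B3LYP-D3(BJ)/def2-SVP in the gas phase, in electronic energy, between the minima at the two ends of the path.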